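`C(O)(=O)[C@@H]1CN(CCN/N=[CH:7]/[c:10]2[c:3](-[c:8]3[c:9](cc(c[cH:1]3)F)[Cl:2])[cH:5]ccc2)CCC1`

We begin at C3-C8, the single bond joining the two aromatic rings, and we put the whole molecule on the board: `C(O)(=O)[C@@H]1CN(CCN/N=[CH:7]/[c:10]2[c:3](-[c:8]3[c:9](cc(c[cH:1]3)F)[Cl:2])[cH:5]ccc2)CCC1`. Start and end share this one drawing, and every bond stays in place. The motion is the passage of two linked aromatic rings through a common plane. Let us walk round the axis. C3 belongs to a benzene ring whose C10 carries the side chain, and C8 belongs to a benzene ring with a fluorine on the carbon opposite C8. The chain runs from an imine carbon, which holds H7, through a pair of linked nitrogens and an ethylene bridge to the nitrogen of a piperidine ring, and that ring carries a carboxylic acid. Around C3-C8, C10 bears an alkene or imine carbon, C5 bears a hydrogen, C9 bears a chlorine and C1 bears a hydrogen. The neural network potential OrbMol v2 provided both energies and geometries. The rings can meet edge to edge in either of two pairings, and we take one of them. Going through the plane brings C10 past C1 and C5 past C9. Only this passage was computed, not the one that brings C10 past C9.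

The drawing leaves several things open. How far do the rings turn from each other at each point? Which atoms come together on each edge, and how tight do those contacts get? Does the axis stretch, and does the angle at C8 open? What does the passage cost, and do start and end differ in energy?

We take the turning first. At the saddle point the twist of one ring against the other comes to 3°; it is about 80° at the start and about 75° at the end. At the saddle point the dihedral angle C10-C3-C8-C9 comes to 176°. Now we go to the edges. On the edge where C10 faces C1, the closest contact at the saddle point is H7···H1 at 1.93 Å. Where C5 passes C9, H5···Cl2 closes to 2.22 Å at the saddle. The potential mimics ωB97M-V with def2-TZVPD. Then we read the frame around the axis. The angle C3-C8-C9 moves from 121° through 128° at the transition state to 123°. C3-C8 reads 1.51 Å at the saddle, against 1.49 Å at the start and 1.49 Å at the end. That leaves the energies for the board. Barriers start from the starting minimum, as gas-phase electronic energy. The passage runs over a saddle point 19.8 kcal/mol above the start. The path began from one starting conformer. The end minus the start is 0.4 kcal/mol, too little to call one the lower.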